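Trust nothing but the drawing, and begin at the reactant end of the path, where every bond stands as written in `COC[CH2:2][CH2:4][N+:9](C)(C)[CH2-:3]`. N9 bears the positive formal charge and four carbons: two methyl groups, C3 and C4. C3 is a methylene carbon with the negative formal charge. C4 is a methylene carbon joined to C2, and C2 carries H2 and a methoxymethyl group. The change as drawn is `COC[CH2:2][CH2:4][N+:9](C)(C)[CH2-:3]>>C[N:9](C)[CH3:3].COC[CH:2]=[CH2:4]`.

As drawn, from left to right, this step is an alpha',beta elimination of a free ammonium ylide over five centres, the ylide carbon taking the beta hydrogen, giving an alkene and a tertiary amine.

Read the drawing bond by bond. H2-C3 forms, H2-C2 breaks and C4-N9 breaks. C2-C4 rises to a double bond. The two products are `C[N:9](C)[CH3:3]`, which holds N9 and C3, and `[CH2:4]=[CH:2]COC`, which holds C2 and C4. A drawing says nothing on the height of the barrier or on the order of these changes, and those are the claims to test.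

First the terms of the test. What follows is electronic energy at B3LYP-D3(BJ)/def2-SVP in the gas phase wherever nothing else is named, with each barrier counted from the minimum at the reactant end of the path. By bond order is meant the Wiberg bond order in the IAO basis.

How long are H2-C3, H2-C2 and C4-N9, and what orders do they carry? At 2% of the stretch of the path in which the bonds change the electronic energy at B3LYP-D3(BJ)/def2-SVP in the gas phase is 2.6 kcal/mol above the minimum at the reactant end of the path, with H2-C3 at 2.32 Å (bond order 0.05), H2-C2 at 1.11 Å (0.89), C4-N9 at 1.64 Å (0.81).

Where does the transition state lie? The transition state lies at 19% of the stretch of the path in which the bonds change.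

And how high is it? The calculation gives a 3.8 kcal/mol barrier in electronic energy above the minimum at the reactant end of the path at B3LYP-D3(BJ)/def2-SVP in the gas phase. Beside it stands an 11.4 kcal/mol barrier in electronic energy above the minimum at the reactant end of the path at ωB97M-V/def2-TZVP//B3LYP-D3(BJ)/def2-SVP in the gas phase.

How much of the change in bond order has been made at that saddle point? The three forming and breaking bonds have made 16% of their change in bond order at the transition state, on average: by that measure (under 40% early, over 60% late) it is early; where it lies on the way, in per cent of the stretch, is another measure.

A sceptic next asks how the three bonds are timed. The path has a single stage.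

Do the bonds change together, or one after the other? Along the path H2-C3 lags behind C4-N9, and along the path C4-N9 changes before H2-C2.

What of the two bonds at H2, do they part company? Along the path H2-C2 and H2-C3 change together.

A claim of order wants its numbers. Where does C4-N9 reach the middle of its change? C4-N9 reaches half of its change at 32% of the stretch of the path in which the bonds change.

And the two bonds at H2? H2-C2 reaches half of its change at 60% of that stretch, and H2-C3 reaches half of its change at 61% of that stretch.

Now to H2 itself: which carbon holds it, C2 or C3, and what is left of C4-N9? At 96% of the stretch of the path in which the bonds change the electronic energy at B3LYP-D3(BJ)/def2-SVP in the gas phase is 32.4 kcal/mol below the minimum at the reactant end of the path, with H2-C3 at 1.11 Å (bond order 0.91), H2-C2 at 2.17 Å (0.03), C4-N9 at 2.41 Å (0.10). At 96% of that stretch the path is not yet at its end: the energy there lies 14.6 kcal/mol above the minimum at the product end of the path. The step has a reaction energy in electronic energy between the minima at the two ends of the path at B3LYP-D3(BJ)/def2-SVP in the gas phase that comes to -47.0 kcal/mol.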